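What could the forecaster see? The structures, the bonds that change, the level and the medium. It could see no number from the calculation. I take the same drawing: `C1(C(=C(N([C:5]([O:3][C:1](C)(C)[CH3:4])=[O:7])C(C)=C1C(Nc1ccccc1)=O)C)C(=O)Nc1ccccc1)c1[nH]ccn1>>N(C(=O)C1C(c2[nH]ccn2)C(=C(C)N(C=1C)[C:5](=[O:3])[OH:7])C(Nc1ccccc1)=O)c1ccccc1.[C:1](=[CH2:4])(C)C`.

Read left to right, the step is a loss of isobutene from a tert-butyl carbamate.

I read the left side. The ring nitrogen carries C5. C5 bears O7 as its carbonyl oxygen and O3 as its ester oxygen. O3 is bonded to C1, a carbon with three methyl groups. C4 is one of those methyl carbons, and H4 sits on C4. The ring also bears two anilide groups and an imidazole. Now the right side. O7-H4 forms. O3-C1 breaks. C4-H4 breaks. In the products C5-O7 becomes single, C5-O3 turns into a double bond and C1-C4 turns into a double bond.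

How high should the barrier be? The forecaster thought the step would be strongly polarised. It pictured the tert-butyl part as a tertiary cation held against a carboxylate-like unit. It reasoned that the three alkyl groups at C1 would stabilise this charge. Even so, the barrier should remain high in the gas phase. The forecaster judged that the ring nitrogen would donate less to C5 than a simple carbamate nitrogen. It expected a somewhat better leaving group and a somewhat weaker base at O7. It expected these two effects to largely cancel. It also reasoned that an electronic barrier would get no zero-point relief from the breaking carbon-hydrogen bond.

What about the hydrogen? The forecaster pictured H4 caught between C4 and O7, slightly nearer the carbon. It reasoned that the developing cation at C1 would acidify C4. It thought O7 would be a good acceptor.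

That is the forecast. I leave it there and open the calculation.

The measure is gas-phase electronic energy, from the path's first minimum. Coordinates and energies are those of the neural network potential OrbMol v2. The potential mimics ωB97M-V/def2-TZVPD. A small network trained on similar steps at the potential's target DFT level corrected the electronic energies.

Height comes first. The step has an activation barrier of 39.7 kcal/mol. The blind forecast of 39.0 kcal/mol for the barrier came out 0.7 kcal/mol too low. Next comes a 13.6 kcal/mol reaction energy between the minima at either end, the products lying together as one complex. The barrier comes from a single initial conformer.

Now the geometry, and I begin with the heavy atoms. The reactant has O3-C1 at 1.47 Å at the path's reactant end. The saddle point has O3-C1 of length 2.30 Å. GFN2-xTB provided the bond orders, of Wiberg's kind. For that breaking bond I note an O3-C1 bond order of 0.14 at the saddle point. Around the carbonyl carbon I note a C5-O7 bond order of 1.32 and a C5-O3 bond order of 1.51. In the isobutene part I note a C1-C4 bond order of 1.38.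

The hydrogen is what remains. The saddle point carries a C4-H4 bond order of 0.54 and an O7-H4 bond order of 0.27.

I take the carbon side now. The reactant has C4-H4 of length 1.09 Å at the start of the path. The saddle point has C4-H4 of length 1.25 Å. The forecast of 1.30 Å for C4-H4 was 0.05 Å too long.

The oxygen side is my last item. The product has O7-H4 of length 0.98 Å at the product end. The saddle point has O7-H4 at 1.43 Å. The forecast of 1.33 Å for O7-H4 came out 0.10 Å too short. Zero-point energy is left out of the electronic energies, and a hydrogen moves in this step.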